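In `[CH:9]#[N+:3][CH2-:8].COC(=O)C[C:2]#[CH:1]>>COC(=O)C[C:2]1=[CH:1][CH:9]=[N:3][CH2:8]1`, the alkyne carbon C1 carries one hydrogen and C2 carries a methylene group linked to the methyl ester. In the other partner, `[CH:9]#[N+:3][CH2-:8]`, N3 stands between C9, which bears one hydrogen, and C8, a methylene end. N3 has the formal positive charge and C8 the formal negative charge. The new bonds are C9-C1 and C8-C2. The product `COC(=O)CC1=CC=NC1` is a five-membered ring that holds the nitrogen, with the ester side chain on a ring carbon. The step drawn here, read from left to right, is a 1,3-dipolar cycloaddition of a nitrile ylide to an alkyne.

The forecaster reasoned that a nitrile ylide would add readily even to an unactivated multiple bond because its occupied frontier orbital would lie high. The forecaster judged the alkyne a poorer partner than an electron-poor alkene. The methylene-linked ester should give almost no activation, so the barrier should be low but not vanishing. The reaction energy should be strongly negative. The forecaster reasoned that two pi bonds of high-energy reactants would give way to two new carbon-carbon sigma bonds. The forecaster argued that the charge separation of the ylide would be quenched. The forecaster assumed that the new ring would be conjugated.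

For the energies that now enter, unless the sentence names something else, read every energy as electronic energy at ωB97M-V/def2-TZVP on geometries from B3LYP-D3(BJ)/def2-SVP in the gas phase and every barrier as measured from the separated molecules. The calculation finds an 8.5 kcal/mol barrier above the separated molecules, in electronic energy at ωB97M-V/def2-TZVP//B3LYP-D3(BJ)/def2-SVP in the gas phase. The blind forecast of 7.0 kcal/mol for the barrier in electronic energy above the separated molecules at ωB97M-V/def2-TZVP//B3LYP-D3(BJ)/def2-SVP in the gas phase proved 1.5 kcal/mol too low, which counts as a hit.

The same saddle point carries other numbers in other kinds of energy. Zero-point energy brings a 10.2 kcal/mol barrier above the separated molecules, in electronic energy with zero-point energy at ωB97M-V/def2-TZVP//B3LYP-D3(BJ)/def2-SVP in the gas phase. Enthalpy places it at a 9.5 kcal/mol barrier above the separated molecules, in enthalpy at ωB97M-V/def2-TZVP//B3LYP-D3(BJ)/def2-SVP in the gas phase. Free energy gives a 21.6 kcal/mol barrier above the separated molecules, in free energy (harmonic, 1 atm) at ωB97M-V/def2-TZVP//B3LYP-D3(BJ)/def2-SVP in the gas phase. The treatment of low modes then yields a 22.2 kcal/mol barrier above the separated molecules, in free energy (low modes after Grimme, 1 atm) at ωB97M-V/def2-TZVP//B3LYP-D3(BJ)/def2-SVP in the gas phase. The standard state of a free energy for dissolved species is a fixed concentration of unit molarity instead of a fixed pressure. On that footing the harmonic treatment has a 19.7 kcal/mol barrier above the separated molecules, in free energy (harmonic, 1 M) at ωB97M-V/def2-TZVP//B3LYP-D3(BJ)/def2-SVP in the gas phase. The low modes after Grimme have a 20.3 kcal/mol barrier above the separated molecules, in free energy (low modes after Grimme, 1 M) at ωB97M-V/def2-TZVP//B3LYP-D3(BJ)/def2-SVP in the gas phase.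

The count can also start from the complex that the two partners form. From that zero, the saddle point stands at a 13.9 kcal/mol barrier above the complex of the two partners, in electronic energy at ωB97M-V/def2-TZVP//B3LYP-D3(BJ)/def2-SVP in the gas phase. The free-energy count from the same complex comes to a 15.9 kcal/mol barrier above the complex of the two partners, in free energy (low modes after Grimme, 1 atm) at ωB97M-V/def2-TZVP//B3LYP-D3(BJ)/def2-SVP in the gas phase. Counted from the complex of the two partners the barrier in electronic energy at B3LYP-D3(BJ)/def2-SVP in the gas phase is 7.0 kcal/mol higher than counted from the separated molecules. Keep basis-set superposition in mind: with a double-zeta basis, partners that sit close use each other's basis functions, so the complex and the saddle point both come out a few kcal/mol too low relative to the separated molecules.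

The path leads to the ring. It has a reaction energy of -91.7 kcal/mol between the minima at the two ends of the path, in electronic energy at ωB97M-V/def2-TZVP//B3LYP-D3(BJ)/def2-SVP in the gas phase. The same two ends have a reaction energy of -88.0 kcal/mol between the minima at the two ends of the path, in electronic energy at B3LYP-D3(BJ)/def2-SVP in the gas phase. The two sides have a reaction energy of -97.1 kcal/mol between the separate, relaxed molecules of the two sides, in electronic energy at ωB97M-V/def2-TZVP//B3LYP-D3(BJ)/def2-SVP in the gas phase. The blind forecast of -73.0 kcal/mol for the reaction energy in electronic energy between the separate, relaxed molecules of the two sides at ωB97M-V/def2-TZVP//B3LYP-D3(BJ)/def2-SVP in the gas phase proved 24.1 kcal/mol too high.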